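Given the step `n1c(c(OC[CH:3]=[CH2:4])[c:7]c(-c2ccc(cc2F)N2C(=O)O[C@H](C2)CO)c1)CN>>c1(c2OC[CH:3][CH2:4][c:7]2c(-c2c(F)cc(cc2)N2C(=O)O[C@@H](CO)C2)cn1)CN`, how far apart are C4 and C7 at the transition state, and how large is the barrier?

The drawing shows an attack of an aryl radical on an allyl group that makes a six-membered ring.

Read the drawn structures next. In the reactant, C7 is the radical carbon of the pyridine ring. Its two ring neighbours carry the fluorinated aryl group and the allyl ether oxygen. From that oxygen a chain runs through a methylene carbon to C3 and on to C4, the terminal carbon of the double bond. One new bond is needed: C4-C7 forms, and no bond breaks. C4-C3 becomes a single bond. In the product as drawn, the unpaired electron sits on C3, and the chain and the pyridine ring share a new ring.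

How long are the forming bond and the double bond at the transition state? The forming bond shows C4-C7 of length 2.33 Å in the transition state beside a C4-C7 length of 1.51 Å at the product end of the path. The bond between the two alkene carbons shows a C4-C3 length of 1.32 Å at the path's start, C4-C3 at 1.35 Å at the transition state and C4-C3 at 1.48 Å at the product end.

What remains is the energy. For this, barriers count from the minimum at the start of the path, as gas-phase free energy (Grimme's treatment of low modes, at 298 K and 1 atm). The energies and coordinates come from OrbMol v2 (a neural network potential).

How high is the climb to the transition state? The calculation finds a barrier of 6.1 kcal/mol. And where does the step finish? The ring closure comes with a -37.3 kcal/mol reaction energy between the minima at either end. The path was traced from one initial conformer. The potential stands in for ωB97M-V with def2-TZVPD.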